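`CC([C:4](O)=[O:2])[CH2:1][CH:9](C)[OH:3]`

Carboxylic acid at one end, secondary alcohol at the other: C4 is the acid carbon, with a hydroxyl group and a double bond to O2, and C9 carries a methyl group, a hydrogen and the hydroxyl oxygen O3, which bears H3. Between them lie the methylene carbon C1, bonded to C9, and an unlabelled carbon with a methyl group of its own, bonded to both C1 and C4. C1 and C4 stand one carbon apart in the chain. The step as drawn: `CC([C:4](O)=[O:2])[CH2:1][CH:9](C)[OH:3]>>C[CH:9]=[O:3].CC1[C:4](O)([OH:2])[CH2:1]1`. The steps classed with this one are steps that start from one molecule, taken from two public data sets and computed anew; they share one pattern of bonds with it: a carbon-carbon bond forms, a hydrogen-oxygen bond forms, a carbon-carbon bond breaks, a hydrogen-oxygen bond breaks, a carbon-oxygen single bond becomes a double bond and a carbon-oxygen double bond becomes a single bond. For the class it counts which bonds change and which of them share an atom, nothing else in the molecule; no member has more than 10 non-hydrogen atoms. One molecule goes in and two come out. C1 changes partners: C9-C1 breaks and C1-C4 forms. H3 changes partners as well: O3-H3 breaks and O2-H3 forms. C9-O3 rises to a double bond, and C4-O2 drops to a single bond. C9 and O3 end up in acetaldehyde, `C[CH:9]=[O:3]`, where C9 bears the methyl group and a hydrogen. In the other product, `CC1[CH2:1][C:4]1(O)[OH:2]`, the new C1-C4 bond closes a three-membered carbon ring of C1, C4 and the methyl-bearing carbon, and C4 now bears two hydroxyl groups. Electronic energies in the gas phase, barriers from the minimum at the reactant end of the path; both levels on geometries from B3LYP-D3(BJ)/def2-SVP. -0.2 kcal/mol: by so much this step's barrier moves from B3LYP/def2-SVP, 69.1 kcal/mol, to B3LYP-D3(BJ)/def2-SVP, 68.9 kcal/mol. That move has a median of -0.9 kcal/mol in its class (178 steps computed alike) and runs from -1.9 kcal/mol to 0.0 kcal/mol in eight of ten: this step lies inside that span. A median move of -0.9 kcal/mol is less than the scatter around it: the allowance counts for more than the median; take the barrier at B3LYP/def2-SVP of a next step computed alike and add the median of its class; the barrier at B3LYP-D3(BJ)/def2-SVP should lie within 1.0 kcal/mol of that: eight of ten or more of the counted steps lay inside. With nothing added this step's barriers at B3LYP/def2-SVP and at B3LYP-D3(BJ)/def2-SVP lie 0.2 kcal/mol apart; the class's median added gives a sum of 68.2 kcal/mol, 0.7 kcal/mol away: within the allowance; for this one step adding the median widens the miss. This step is one of the 178 steps counted.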